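In `O=[N+]([O-])c1ccc([C:9]#[N+:5][CH2-:2])cc1.CC[C:4]#[CH:8]>>CC[C:4]1=[CH:8][CH2:2][N:5]=[C:9]1c1ccc([N+](=O)[O-])cc1`, C9 carries a nitrophenyl group and a triple bond to the positively charged N5, and N5 is bonded to the negatively charged methylene end C2; on the alkyne, C4 bears an ethyl group and C8 a hydrogen. The step drawn here, read from left to right, is a 1,3-dipolar cycloaddition of a nitrile ylide to an alkyne. Bonds C9-C4 and C2-C8 form in the same step. The product is drawn with a five-membered ring that holds a carbon-carbon double bond and a carbon-nitrogen double bond.

The forecaster reasoned that the carbanion end C2 would be strongly nucleophilic and that the dipole would have a high-lying occupied orbital. It reasoned that the main interaction would be donation from the dipole into the alkyne. The nitro group should lower that orbital and raise the barrier a little. With an unactivated alkyne the barrier should still stay low. The forecaster expected a strongly downhill reaction. It reasoned that two new carbon-carbon sigma bonds would replace an alkyne pi bond and the weak bonding of the ylide. The charge separation of the dipole should vanish as well. Lost conjugation with the nitrophenyl ring should cost a little, but the net gain should stay large.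

How high is the barrier? Here the level is ωB97M-V/def2-TZVP//B3LYP-D3(BJ)/def2-SVP in the gas phase, energies are told in electronic energy and a barrier is measured from the separated molecules, save where something else is named. The calculation finds a barrier of 8.5 kcal/mol above the separated molecules, in electronic energy at ωB97M-V/def2-TZVP//B3LYP-D3(BJ)/def2-SVP in the gas phase. The blind forecast of 7.5 kcal/mol for the barrier in electronic energy above the separated molecules at ωB97M-V/def2-TZVP//B3LYP-D3(BJ)/def2-SVP in the gas phase proved 1.0 kcal/mol too low, which counts as a hit.

The same saddle point can be quoted at other levels of theory. Keeping the structures of the saddle point and of the minima on both sides as B3LYP-D3(BJ)/def2-SVP gave them, the barrier in electronic energy above the separated molecules in the gas phase is 5.4 kcal/mol at B3LYP-D3(BJ)/def2-SVP, 4.4 kcal/mol at PBE0-D3(BJ)/def2-SVP, 9.7 kcal/mol at ωB97X-D/def2-TZVP and 8.5 kcal/mol at ωB97M-V/def2-TZVP. Two comparisons with the level of the geometry come next. With B3LYP-D3(BJ)/def2-SVP as the reference, PBE0-D3(BJ)/def2-SVP//B3LYP-D3(BJ)/def2-SVP moves the barrier, counted from the separated molecules, by no more than 1.0 kcal/mol, in electronic energy in the gas phase: the two values count as about the same. With B3LYP-D3(BJ)/def2-SVP as the reference, ωB97X-D/def2-TZVP//B3LYP-D3(BJ)/def2-SVP gives a barrier, counted from the separated molecules, that is 4.3 kcal/mol higher, in electronic energy in the gas phase.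

The medium is the last thing varied. Going from the gas phase to a conductor-like polarizable continuum model of acetonitrile at B3LYP-D3(BJ)/def2-SVP, in electronic energy, raises the barrier, counted from the separated molecules, by 1.6 kcal/mol. Going from the gas phase to the SMD (solvation model based on density) continuum model of acetonitrile at B3LYP-D3(BJ)/def2-SVP, in electronic energy, raises the barrier, counted from the separated molecules, by 1.7 kcal/mol. The other solvent comes next. Going from the gas phase to a conductor-like polarizable continuum model of toluene at B3LYP-D3(BJ)/def2-SVP, in electronic energy, moves the barrier, counted from the separated molecules, by 0.9 kcal/mol: the two values count as about the same. Going from the gas phase to the SMD (solvation model based on density) continuum model of toluene at B3LYP-D3(BJ)/def2-SVP, in electronic energy, raises the barrier, counted from the separated molecules, by 1.5 kcal/mol.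

The step leads to the ring drawn above. The step shows a reaction energy of -84.7 kcal/mol between the minima at the two ends of the path, in electronic energy at B3LYP-D3(BJ)/def2-SVP in the gas phase. The path shows a reaction energy of -89.6 kcal/mol between the minima at the two ends of the path, in electronic energy at ωB97M-V/def2-TZVP//B3LYP-D3(BJ)/def2-SVP in the gas phase. The calculation reports a reaction energy of -95.4 kcal/mol between the separate, relaxed molecules of the two sides, in electronic energy at ωB97M-V/def2-TZVP//B3LYP-D3(BJ)/def2-SVP in the gas phase. The blind forecast of -68.0 kcal/mol for the reaction energy in electronic energy between the separate, relaxed molecules of the two sides at ωB97M-V/def2-TZVP//B3LYP-D3(BJ)/def2-SVP in the gas phase proved 27.4 kcal/mol too high.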